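The forecaster began from this drawing: `[CH2:8]=[O+:4][O-:7].CN(C)C(=O)[C:1](C)=[CH2:5]>>CN(C)C(=O)[C@@:1]1(C)[CH2:8][O:4][O:7][CH2:5]1`. As drawn, from left to right, this step is a 1,3-dipolar cycloaddition of a carbonyl oxide to an alkene. Partner A is `[CH2:8]=[O+:4][O-:7]`, which bears O4, O7 and C8, and partner B is `[CH2:5]=[C:1](C)C(=O)N(C)C`, which bears C1 and C5. I read the drawing before anything else. Two bonds must form: C8-C1 and O7-C5. The product holds a five-membered ring. C1 carries the methyl group and the dimethylamide group. C5 is a bare methylene end. O7 is the terminal oxygen of partner A, and C8 is its carbon.

The forecaster thought of C5 as the natural target for O7. The forecaster reasoned that O7 should stand closer to C5 than C8 would to C1. The forecaster argued that C1 would be the harder carbon to reach, but that C8-C1 should still develop in the same transition state. Both forming bonds should still be long at the saddle point, with C8-C1 much the longer of the two. The forecaster assumed that the carbonyl oxide would be highly reactive. The forecaster reasoned that the new carbon-oxygen and carbon-carbon bonds should be strong, and that the step should release a great deal of energy. The forecaster concluded that the transition state should be early. The forecaster reasoned that the alkene should be electron-poor. The forecaster argued that this and the groups on C1 would raise the barrier above that of the unsubstituted parent.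

I turn to the calculation now. I start with geometry, one bond at a time. The optimised structure has a C8-C1 distance of 2.37 Å at the transition state. The forecast of 2.45 Å for C8-C1 came out 0.08 Å too long, which counts as a hit. I go straight to the other forming bond. The same structure shows an O7-C5 distance of 2.25 Å. The forecast of 2.05 Å for O7-C5 came out 0.20 Å too short. I need the end of the path as a ruler. There the ring has a C8-C1 distance of 1.55 Å at the product end of the path and an O7-C5 distance of 1.41 Å.

Next question: how far have the bonds come? The bond orders are of Wiberg's kind, in the IAO basis and the charges are IAO charges, at B3LYP-D3(BJ)/def2-SVP. At the saddle point I find C8-C1 with a bond order of 0.24 at the transition state and O7-C5 with a bond order of 0.26. Inside the partners I find C8-O4 with a bond order of 1.42 and C1-C5 with a bond order of 1.61. I commit to one figure for progress. The two forming bonds have made 24% of their change in bond order on average. The blind forecast that the transition state would be early holds: the saddle point is early. As for the path itself, the path has a single stage.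

What moves between the partners? Partner B has given up 0.03 e of charge at the transition state, and partner A has taken up 0.03 e of charge at the transition state. The orbitals come next. The gap from the HOMO of partner B to the LUMO of partner A at B3LYP-D3(BJ)/def2-SVP, 4.0 eV, is smaller than the gap from the HOMO of partner A to the LUMO of partner B at B3LYP-D3(BJ)/def2-SVP, 6.2 eV.

Now energy. Energies are given in electronic energy at ωB97X-D/def2-TZVP//B3LYP-D3(BJ)/def2-SVP in the gas phase, unless something else is named, and a barrier is counted from the separated molecules. I fix the two ends of the path with a reaction energy of -64.3 kcal/mol in electronic energy between the separate, relaxed molecules of the two sides at ωB97X-D/def2-TZVP//B3LYP-D3(BJ)/def2-SVP in the gas phase. Next comes the price of reshaping the partners. The electronic distortion energy of partner A at B3LYP-D3(BJ)/def2-SVP in the gas phase, 5.1 kcal/mol, and that of partner B, 4.9 kcal/mol, are about the same. When the partners meet, I find an electronic interaction energy of -15.8 kcal/mol between the two distorted partners at the transition state at B3LYP-D3(BJ)/def2-SVP in the gas phase. The climb remains, and I take it in two counts. One count gives a 7.8 kcal/mol barrier in electronic energy above the complex of the two partners at ωB97X-D/def2-TZVP//B3LYP-D3(BJ)/def2-SVP in the gas phase. The other count gives a 0.0 kcal/mol barrier in electronic energy above the separated molecules at ωB97X-D/def2-TZVP//B3LYP-D3(BJ)/def2-SVP in the gas phase. The blind forecast of 7.0 kcal/mol for the barrier in electronic energy above the separated molecules at ωB97X-D/def2-TZVP//B3LYP-D3(BJ)/def2-SVP in the gas phase came out 7.0 kcal/mol too high.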